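`CC(C)(C)[C:2]1=[CH:4][C@:10]2(C(F)(F)F)[C:3](=O)[O:9][C@H:7]1[CH:8]=[CH:11]2>>O=[C:3]=[O:9].CC(C)(C)[c:2]1[cH:7][cH:8][cH:11][c:10](C(F)(F)F)[cH:4]1`

`CC(C)(C)[C:2]1=[CH:4][C@:10]2(Cl)[C:3](=O)[O:9][C@H:7]1[CH:8]=[CH:11]2>>O=[C:3]=[O:9].CC(C)(C)[c:2]1[cH:7][cH:8][cH:11][c:10](Cl)[cH:4]1`

The pair shown is made of two reactions of a single class: from left to right as drawn, a retro-Diels-Alder loss of carbon dioxide from the bicyclic adduct of a 2-pyrone and an alkyne each time.

The single change between the two structures is the group on C10: a trifluoromethyl group in the trifluoromethyl member, a chlorine atom in the chloro member. On the left-hand side of each reaction stands one molecule, a bicycle whose bridgehead atoms C10 and C7 are linked by three bridges of two atoms each: C4 and C2, doubly bonded, with a tert-butyl group on C2; C11 and C8, also doubly bonded; and the lactone unit of O9 and the carbonyl carbon C3. On the right-hand side stand two molecules: carbon dioxide, built from C3, O9 and the carbonyl oxygen, and a benzene ring of C2, C4, C10, C11, C8 and C7. In both reactions C10-C3 and C7-O9 break, and no bond forms between atoms that are unconnected on the left. O9-C3 rises to a double bond. C10-C11, C10-C4, C8-C7 and C7-C2, drawn single on the left, gain double-bond character as bonds of the ring; C11-C8 and C4-C2, drawn double on the left, become ring bonds of the same kind. On the left-hand side the changed group stands directly on C10, an atom of the breaking bond C10-C3. On the right-hand side it stands on the same atom, a ring carbon between C4 and C11, with C4 separating it from the carbon that bears the tert-butyl group.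

A difference of 1.0 kcal/mol or less is too close to call; above that, the lower reaction energy is the more negative or less positive one; the four reaction energies are electronic energies, computed at B3LYP-D3(BJ)/def2-SVP; structures are not part of the comparison: reactants and products are the gas-phase ones in both media; for both members the reaction energy is taken between the separate, relaxed molecules of the two sides, right-hand side less left-hand side.

The trifluoromethyl member has a reaction energy of -46.5 kcal/mol in the gas phase, the chloro member one of -49.1 kcal/mol; the chloro member's reaction energy is the lower of the two, by 2.6 kcal/mol.

The trifluoromethyl member's reaction energy in a conductor-like polarizable continuum model of acetonitrile amounts to -43.4 kcal/mol, the chloro member's to -45.7 kcal/mol; the two differ by 2.3 kcal/mol, with the chloro member the lower.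

On paper, the chloro member's reaction forwards and the trifluoromethyl member's backwards add up to an exchange, whose energy is the chloro member's reaction energy less the trifluoromethyl member's.

Putting the conductor-like model of acetonitrile in place of the gas phase shifts the trifluoromethyl member's reaction energy by +3.1 kcal/mol and the chloro member's by +3.4 kcal/mol; the difference reads -2.6 kcal/mol in the gas phase and -2.3 kcal/mol in the conductor-like model of acetonitrile and so changes by 0.3 kcal/mol.

Within the class (326 counted pairs from 245 reactions), one reaction energy shifts by 3.1 kcal/mol and a pair's difference by 0.3 kcal/mol (median sizes); in eight pairs out of ten the difference changes by 0.5 kcal/mol at most; a lower member is named in the gas phase in 247 pairs; in the conductor-like model of acetonitrile that member stays lower in 234, gives way in none, and the call is too close in 13; that count includes this pair.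

For one more pair from the class, estimate the difference in the conductor-like model of acetonitrile by the one in the gas phase; eight times out of ten the two lie within 0.5 kcal/mol; of the 247 ranked pairs the ranking survives in 234; single reaction energies are shifted at least twice as much, 3.1 kcal/mol against 0.3 kcal/mol in the median; what is measured is the change of medium, not the error of the continuum model.

The rule, applied to this pair, misses by 0.3 kcal/mol, within the 0.5 kcal/mol allowed; the chloro member stays the lower member, in the gas phase and in the conductor-like model of acetonitrile.

How often such an estimate holds was counted on some computed cases of the class; for further cases it may hold less often.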